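Start with the groups around the reacting atoms in this step: `[CH:1](=[CH2:3])COc1[c:4]c(ccc1F)C(=O)c1ccc(cn1)-c1ccc(c(c1)Cl)O>>c1(O)c(Cl)cc(cc1)-c1ccc(C(c2ccc(F)c3OC[C@@H:1]([c:4]23)[CH2:3])=O)nc1`. C4 is a ring carbon with no hydrogen, the aryl radical centre. One neighbour of C4 carries the allyloxy oxygen, and the other carries the ketone. A fluorine sits on the next ring carbon beyond the oxygen. The ketone links this ring to a pyridine ring, which bears a chlorinated phenol. C1 is the inner carbon of the allyl double bond, and C3 is its terminal methylene carbon.

Which bonds have to change? C1-C4 forms as a new bond, and C3-C1 becomes a single bond. The product carries its radical centre on C3, outside the new ring. The step is an attack of an aryl radical on an allyl group that makes a five-membered ring.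

What would you forecast from the structures alone? The forecaster reasoned that aryl radicals are very reactive. It argued that the new bond should be strong and that only a pi bond is sacrificed. The forecaster thought the flexible tether should let C1 reach the radical carbon easily. It judged that the chlorophenol and pyridine portions should hardly matter. The forecaster concluded that the transition state should be early, with the forming C1-C4 bond long. It expected an easy ring closure.

Now the transition state: how far apart are the two carbons? The computed structure shows C1-C4 at 2.37 Å in the transition structure. The forecast of 2.33 Å for C1-C4 came out 0.04 Å too short.

Turn to the alkene carbons. For them the calculation returns C3-C1 of length 1.32 Å at the reactant end, C3-C1 at 1.34 Å at the saddle and C3-C1 at 1.49 Å at the path's product end.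

Then how large is the barrier? Gas-phase electronic energy is meant, measured from the minimum on the reactant side. Behind both geometries and energies stands OrbMol v2, which is a neural network potential. The ring closure needs a barrier that comes to 2.8 kcal/mol. The blind guess of 5.0 kcal/mol for the barrier ended up 2.2 kcal/mol too high. The barrier comes from a single starting conformer.

And where does the step finish? The calculation puts it at a reaction energy that comes to -34.5 kcal/mol between the two end minima. The potential approximates ωB97M-V in def2-TZVPD.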